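How much does the barrier for this silyl shift around the ring depend on its surroundings?

Good question, and the place to begin is the drawing. Take the reactant, `CC(=O)O[C:3]1=[CH:9][C@H:2]([SiH3:6])[CH:1]=[CH:4]1`. Its carbons C1, C2, C3, C4 and C9 form a five-membered ring. C2 is the one saturated ring carbon, and it carries the silyl group, with silicon labelled Si6, and a hydrogen. Its two ring neighbours are C1 and C9, each bearing a hydrogen. C3 carries the acetoxy group through its oxygen, and C9 stands between C3 and C2. C3 is double-bonded to C9, C1 is double-bonded to C4, and a single bond joins C3 to C4, so the two double bonds are conjugated.

Now set the product beside it: `CC(=O)O[C:3]1=[CH:9][C@H:2]([SiH3:6])[CH:1]=[CH:4]1>>CC(=O)O[C:3]1=[CH:4][C@@H:1]([SiH3:6])[CH:2]=[CH:9]1`. Silicon has gone from C2 to the neighbouring ring carbon C1, which keeps its hydrogen and now bears the silyl group as well. Follow the bonds round the ring. The Si6-C2 bond breaks and the Si6-C1 bond forms. C2-C9 rises to a double bond, and so does C4-C3. C1-C4 drops to a single bond, and C3-C9 drops to a single bond. The acetoxy group takes part in none of these changes, and the ring remains five-membered.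

Read the new structure by its connectivity and you meet the reactant again: C3 still carries the acetoxy group, one ring atom again separates it from the silyl-bearing carbon, and that atom is now C4. The stereo marks of the two drawings are opposite, so reactant and product are mirror images.

How high, then, is the barrier between these two mirror images?

Each number in a solvent rests on single points at the gas-phase geometries, in electronic energy at B3LYP-D3(BJ)/def2-SVP, and is set against the gas phase; the barrier is counted from the minimum at the reactant end of the path; up to 0.5 kcal/mol counts as about the same. The shift of Si6 from C2 to C1 comes out in the calculation with a barrier of 14.7 kcal/mol in the gas phase. In the conductor-like model acetonitrile lowers the barrier by 1.0 kcal/mol and toluene lowers it by 0.5 kcal/mol: the second counts as about the same as in the gas phase. In SMD acetonitrile lowers the barrier by 1.0 kcal/mol and toluene lowers it by 0.4 kcal/mol: the second counts as about the same as in the gas phase. For each solvent the two continuum models, the conductor-like one and SMD, give barriers within 0.5 kcal/mol of each other. Charges are IAO charges. The labelled atoms are the ring carbons C1, C2, C3, C4 and C9 and the silicon Si6, and the bonds that change at them are Si6-C1, Si6-C2, C2-C9, C4-C3, C1-C4 and C3-C9. At the transition state the labelled atoms bear about as much charge, signs aside, as at the reactant end of the path. Of every 100 steps computed alike whose labelled atoms bear about as much charge, signs aside, at the transition state, acetonitrile in the conductor-like model lowers the barrier in 51, leaves it about the same in 33 and raises it in 16: this step is one of the 51 with the lower barrier; in SMD acetonitrile lowers this step's barrier.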